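Student: In `C[C@H:2]1[CH:7]=[C:5](c2ccncc2)[CH2:1][C:4]1=[O:3]>>C/[CH:2]=[CH:7]/[C:5](c1ccncc1)=[CH2:1].[C-:4]#[O+:3]`, which bonds have to be made and broken, and how does its barrier come out?

Tutor: Two bonds have to break, C2-C4 and C1-C4, and no bond forms as drawn. The step drawn here, read from left to right, is a cheletropic loss of carbon monoxide from a cyclic ketone to a diene.

The reactant is a five-membered ring of carbon atoms, and its atoms run C4, C2, C7, C5, C1 and back to C4. C4 is the ketone carbon, double-bonded to O3, and it is the one ring atom that both breaking bonds share. On one side of it stands C2, which bears a methyl group and a hydrogen and is drawn as a stereocentre. On the other side stands C1, a methylene carbon with two hydrogens. Between C2 and C1 lies the ring's one carbon-carbon double bond, C7-C5. C7 bears a hydrogen, and C5 bears a pyridine ring, joined through the ring carbon opposite the pyridine nitrogen.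

With C2-C4 and C1-C4 gone, C4 and O3 leave the ring as carbon monoxide, `[C-:4]#[O+:3]`. C4-O3, a double bond in the ketone, is drawn there as a triple bond, with a formal negative charge on C4 and a formal positive charge on O3. The four remaining ring carbons form an open chain, the diene `[CH2:1]=[C:5](/[CH:7]=[CH:2]/C)c1ccncc1`. C7-C5 drops to a single bond. C2-C7 rises to a double bond, drawn trans, and C5-C1 rises to a double bond. C2 now bears the methyl group and one hydrogen at one end of the diene, C1 is a methylene end, and C5 keeps the pyridine ring.

In this class one molecule passes through the saddle point; level, geometries and harmonic frequencies: B3LYP-D3(BJ)/def2-SVP; an ideal gas, 298.15 K, 1 atm; barriers count from the reactant at its lowest located minimum. A Gibbs free energy of activation adds to the electronic barrier the changes in zero-point energy, thermal enthalpy and, times minus the temperature, entropy. In electronic energy 52.6 kcal/mol, in free energy 49.5 kcal/mol: this reaction's correction comes to -3.1 kcal/mol. The entropy term alone comes to -0.9 kcal/mol: a single molecule keeps its translation and nearly all its rotation on the way to the saddle point. 383 reactions counted for the class: a median correction of -3.0 kcal/mol, four in five between -3.6 kcal/mol and -2.4 kcal/mol; here it lies inside that range. What to try on a further reaction of the class: take off 3.0 kcal/mol, allow a margin of 0.6 kcal/mol; at least four cases in five stayed inside that. Here: 52.6 kcal/mol less 3.0 kcal/mol leaves 49.6 kcal/mol, against 49.5 kcal/mol computed: 0.1 kcal/mol apart, inside the margin.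

How often such an estimate holds was counted on some computed cases of the class; for further cases it may hold less often.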